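The ring of atoms in which the bonds change stands at the saddle point of `C[CH:5]1[O:1]N[C:6](=O)[CH:8]1C>>C/[CH:5]=[CH:8]/C.O=[C:6]1N[O:1]1`, and it has four atoms: O1, C5, C8 and C6. The bonds that change in this step: a carbon-oxygen bond forms, a carbon-carbon bond breaks, a carbon-oxygen bond breaks and a carbon-carbon single bond becomes a double bond; the members of its class, steps that start from one molecule, drawn from two public data sets and recomputed here, share this pattern. The class takes in which changing bonds share an atom and leaves out all else in a structure; in size the members go up to 10 non-hydrogen atoms. The starting material, `C[CH:5]1[O:1]N[C:6](=O)[CH:8]1C`, is a single molecule with one five-membered ring, made up of C5, O1, a nitrogen, C6 and C8. O1 sits between C5 and the nitrogen. The nitrogen carries a hydrogen and is joined to C6, a carbonyl carbon. C8 closes the ring back to C5, and each of these two carbons bears a methyl group and a hydrogen. In the step, C6-O1 forms, a new bond across the five-membered ring from O1 to the carbonyl carbon. C8-C6 breaks, and C5-O1 breaks as well. With these two ring bonds gone, the molecule has come apart into two pieces, and C5-C8 rises to a double bond. One product, `C/C=C/C`, is an alkene, with a methyl group and a hydrogen on each alkene carbon and the two methyl groups trans as drawn. The other, `O=[C:6]1N[O:1]1`, holds a new three-membered ring of C6, O1 and the nitrogen, and C6 also bears the carbonyl oxygen. The two barriers are taken from the minimum at the reactant end of the path; one level serves throughout, B3LYP-D3(BJ)/def2-SVP, for geometries and harmonic frequencies too; free energies are for an ideal gas at 1 atm, 298.15 K; in this class one molecule passes through the saddle point. Three terms lead from the electronic barrier to the free energy of activation: zero-point energy, thermal enthalpy, and minus the temperature times the entropy, each as a change. This step has an electronic barrier of 82.8 kcal/mol; in free energy it stands at 79.0 kcal/mol: a correction of -3.8 kcal/mol. The entropy term alone comes to -0.6 kcal/mol: a single molecule keeps its translation and nearly all its rotation on the way to the saddle point. The class is counted over 325 steps: their median correction is -2.8 kcal/mol, and four in five of them fall between -4.6 kcal/mol and -1.5 kcal/mol; the step told here lies inside that range. For a further step of the class: its electronic barrier less 2.8 kcal/mol, margin 1.8 kcal/mol: enough in at least four of five counted steps. Here: 80.0 kcal/mol with the median correction, 79.0 kcal/mol by the calculation: 1.0 kcal/mol apart, inside the margin.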